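How far off can a forecast from the structures alone be for this reaction, and in which direction?

Let us begin with what the forecaster could see, and what not. It had the two structures, the bonds that change, the level and the medium. It had no number of the calculation, so everything it said came from reading the drawing. We shall read the same drawing, with pencil only, and then set the calculation beside each guess in turn.

The reaction as drawn is `CC[C:10](=[O:4])[CH:3]=[C:2]=[O:9].FC(F)(F)[CH:8]=[O:6]>>CC[C:10]1=[CH:3][C:2](=[O:9])[O:6][C@H:8](C(F)(F)F)[O:4]1`. The step drawn here, read from left to right, is a [4+2] cycloaddition of an alpha-oxoketene with a carbonyl compound to a 1,3-dioxin-4-one. Partner A is `CC[C:10](=[O:4])[CH:3]=[C:2]=[O:9]`, which bears C2, C3, O4, O9 and C10, and partner B is `[O:6]=[CH:8]C(F)(F)F`, which bears O6 and C8.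

Read the labels slowly. In partner A, C2 stands between C3 and O9, and C10 carries the ethyl group and O4. In partner B, C8 carries the trifluoromethyl group and is joined to O6 by a double bond. Two bonds form, O4-C8 and C2-O6, and no bond is drawn as breaking. C10-C3 rises to a double bond, and O4-C10, C3-C2 and C8-O6 each drop to a single bond. The product holds a six-membered ring with two oxygens in it.

Now the forecaster's reasoning. The forecaster reasoned that C2 would be strongly electrophilic because it sat between two cumulated double bonds and next to a lone pair of O9, though the second reason is mistaken: it is the electronegativity of O9, not its lone pair, that draws electrons from C2. It reasoned that even a weakly basic oxygen like O6 would attach there first. The trifluoromethyl group should make C8 highly electrophilic, so the closing of O4-C8 should not lag by a great deal. The forecaster pictured C2-O6 as well advanced at the transition state and O4-C8 as still long. The forecaster thought that the ketene was primed to accept a nucleophile, and that the ring closure used in-plane lone pairs. These two features should keep the barrier down. The forecaster judged that such a picture and a ketene framework only partly bent would make the transition state central.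

With that on the table, we can turn to the calculation, and energies come before geometry. Barriers are counted from the complex of the two partners; unless something else is named they are given in electronic energy, in the gas phase, at ωB97M-V/def2-TZVP//B3LYP-D3(BJ)/def2-SVP. Across the whole step the calculation has a -28.3 kcal/mol reaction energy in electronic energy between the minima at the two ends of the path at ωB97M-V/def2-TZVP//B3LYP-D3(BJ)/def2-SVP in the gas phase. On the way there the path passes a barrier in electronic energy above the complex of the two partners at ωB97M-V/def2-TZVP//B3LYP-D3(BJ)/def2-SVP in the gas phase that comes to 7.9 kcal/mol. The blind forecast of 13.0 kcal/mol for the barrier in electronic energy above the complex of the two partners at ωB97M-V/def2-TZVP//B3LYP-D3(BJ)/def2-SVP in the gas phase was 5.1 kcal/mol too high.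

Next, take the two new bonds one at a time, at the saddle point of the path. The optimised structure has O4-C8 measuring 2.04 Å at the transition state. The forecast of 2.30 Å for O4-C8 was 0.26 Å too long. The same structure has C2-O6 measuring 2.17 Å. The forecast of 1.90 Å for C2-O6 was 0.27 Å too short. For scale, the closed ring has O4-C8 measuring 1.41 Å at the product end of the path and C2-O6 measuring 1.39 Å.

It helps to look at the orbitals of the two partners for a moment. The computed frontier levels include the HOMO of partner A at -7.0 eV at B3LYP-D3(BJ)/def2-SVP and the LUMO of partner B at -2.2 eV at B3LYP-D3(BJ)/def2-SVP. The gap from the HOMO of partner A to the LUMO of partner B at B3LYP-D3(BJ)/def2-SVP, 4.8 eV, is smaller than the gap from the HOMO of partner B to the LUMO of partner A at B3LYP-D3(BJ)/def2-SVP, 6.6 eV.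

One remark on terms comes before we follow the electrons and the bonds: the charges are IAO charges and the bond orders are of Wiberg's kind, in the IAO basis, at B3LYP-D3(BJ)/def2-SVP. Watch the two oxygens that take part in the new bonds. The path has O4 with a charge of -0.47 e at the reactant end of the path, and then O4 with a charge of -0.41 e at the transition state. For the oxygen of partner B, the path has O6 with a charge of -0.35 e at the reactant end of the path, and then O6 with a charge of -0.42 e at the transition state.

Now the bonds themselves, all at the saddle point. The two new contacts show an O4-C8 bond order of 0.25 and a C2-O6 bond order of 0.16. Around them, the framework of the ring shows a C10-C3 bond order of 1.20, an O4-C10 bond order of 1.60 and a C3-C2 bond order of 1.47. The two remaining bonds on our list show a C8-O6 bond order of 1.69 and a C2-O9 bond order of 2.11.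

That leaves the question of how far the step has come at its saddle point. O4-C8 has made 23% of its change in bond order. C2-O6 has made 16% of its change in bond order. On average the two forming bonds stand at 20% of their change in bond order, and the structure has a synchronicity of 0.80 at the transition state. The blind forecast that the transition state would be central does not hold: the transition state is early.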